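In `Fc1cc(F)cc([C@H:6]([CH:1]=[CH2:3])[O:7][C:8](C(Cl)(Cl)Cl)=[NH:5])c1>>Fc1cc(F)cc(/[CH:6]=[CH:1]\[CH2:3][NH:5][C:8](C(Cl)(Cl)Cl)=[O:7])c1`, which bonds have to be made and broken, and what stands at the reacting atoms?

The bond N5-C3 has to form and the bond O7-C6 has to break. As drawn, from left to right, this step is a [3,3]-sigmatropic rearrangement of an allylic imidate to an amide (the Overman type).

The reactant is built around C6, a stereocentre as drawn, which bears one hydrogen, the oxygen O7, a vinyl group and a phenyl ring with fluorine at both positions meta to C6. The vinyl group consists of C1, which bears one hydrogen, and the terminal methylene carbon C3, joined by a double bond. O7 links C6 to C8, the imidate carbon. C8 bears a trichloromethyl group and a double bond to N5, and N5 carries one hydrogen. Between the two ends that must join, N5 and C3, the chain runs through C8, O7, C6 and C1. At the saddle point these six atoms form a ring, in the shape of a chair. Across the step, C8-O7 rises to a double bond, N5-C8 drops to a single bond, C6-C1 rises to a double bond and C1-C3 drops to a single bond. The product is an amide with the trichloromethyl group on its carbonyl carbon C8: N5 now bears C3 and one hydrogen, C3 is a methylene carbon between N5 and C1, and C6 now bears one hydrogen and the aryl ring, with the aryl ring and C3 cis across the new double bond.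

Measured from the reactant at its lowest located minimum, the two barriers share one level, B3LYP-D3(BJ)/def2-SVP in the gas phase, which also gave geometries and harmonic frequencies; in this class one molecule passes through the saddle point. The zero-point energy is the vibrational energy left at absolute zero; the saddle point's share less the starting point's is added to the electronic barrier. The electronic barrier of this step, 27.9 kcal/mol, becomes 27.0 kcal/mol with zero-point energy: the correction amounts to -0.9 kcal/mol. The class is counted over 226 steps: their median correction is -1.2 kcal/mol, and four in five of them fall between -1.7 kcal/mol and -0.9 kcal/mol; the step told here lies at the upper end of that range. To estimate a further step of this class, take 1.2 kcal/mol off its electronic barrier and expect to be within 0.5 kcal/mol, as for at least four in five counted steps. The rule's answer for this step is 26.7 kcal/mol, the calculated barrier 27.0 kcal/mol; they part by 0.3 kcal/mol: inside the margin. On the same geometries the more reliable ωB97M-V/def2-TZVP gives this step an electronic barrier of 35.8 kcal/mol.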